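Start with the frontier orbitals, and to do that, name the two molecules: partner A is `[CH:9]#[C:1]CC#N`, which bears C1 and C9, and partner B is `[BH:4]1OCCO1`, which bears B4 and H4. Partner A has the HOMO of partner A at -8.1 eV at B3LYP-D3(BJ)/def2-SVP and the LUMO of partner A at 0.0 eV at B3LYP-D3(BJ)/def2-SVP. Partner B has the HOMO of partner B at -7.8 eV at B3LYP-D3(BJ)/def2-SVP and the LUMO of partner B at 0.8 eV at B3LYP-D3(BJ)/def2-SVP. Which pairing of a filled orbital with an empty one lies closer? The gap from the HOMO of partner A to the LUMO of partner B at B3LYP-D3(BJ)/def2-SVP, 8.9 eV, is larger than the gap from the HOMO of partner B to the LUMO of partner A at B3LYP-D3(BJ)/def2-SVP, 7.8 eV. Those are numbers for the separate molecules, and they name no bond.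

The drawing has to supply the bonds: `N#CC[C:1]#[CH:9].C1CO[BH:4]O1>>N#CC/[CH:1]=[CH:9]/[B:4]1OCCO1`. As drawn, from left to right, this step is a hydroboration of an alkyne by a free monomeric borane, boron and hydrogen adding to one side over four centres. Now read the atoms. C9 is the end carbon of the triple bond and bears one hydrogen. C1 is its neighbour and bears the methylene group that carries the cyano group. B4 bears H4 and two ring oxygens. Two bonds form, C9-B4 and C1-H4, and one breaks, B4-H4. C9-C1 is drawn triple on the left and double on the right.

What has to be known next? Does anything stand between the two ends, or does one saddle point carry the whole change? The path runs in one stage. The saddle point has a single imaginary frequency of 679i cm-1. What are the distances there? The optimised structure has lengths of 1.77 Å for C9-B4 and 1.69 Å for C1-H4 and 1.28 Å for B4-H4 at the transition state. The ends of the path supply the scale: B4-H4 at 1.20 Å at the reactant end of the path, C9-B4 at 1.55 Å at the product end of the path and C1-H4 at 1.10 Å.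

Lengths of different bonds are hard to set side by side, and a second measure is needed: the bond orders are of Wiberg's kind, in the IAO basis and the charges are IAO charges, at B3LYP-D3(BJ)/def2-SVP. Which of the two new bonds has come further? At the transition state, C1-H4 is less advanced than C9-B4, because the bond order of C1-H4 at the transition state, 0.17, is smaller than that of C9-B4, 0.52. Bond by bond, C9-B4 stands at 52% of its change in bond order at the transition state, C1-H4 stands at 18% of its change in bond order and B4-H4 stands at 32% of its change in bond order. Where, then, does the saddle point lie between the two ends? This is an early transition state, and on average the three forming and breaking bonds stand at 34% of their change in bond order at the transition state. And what moves in the imaginary mode? C1-H4 makes up 81% of the stretching of the three forming and breaking bonds in the imaginary mode.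

The gaps said nothing about the saddle point itself, so the charges have to be checked there. Which partner has given electrons? Partner A has given up 0.20 e of charge at the transition state, and partner B has taken up 0.20 e of charge at the transition state. On the atom that receives the hydrogen, the calculation has -0.02 e on C1 at the reactant end of the path and 0.11 e on C1 at the transition state.

Only now comes the question of height, and its terms need stating: energies are given in electronic energy at ωB97M-V/def2-TZVP//B3LYP-D3(BJ)/def2-SVP in the gas phase and a barrier is counted from the separated molecules, unless something else is named. The climb comes out as a barrier of 35.1 kcal/mol at ωB97M-V/def2-TZVP//B3LYP-D3(BJ)/def2-SVP in the gas phase, in electronic energy, above the separated molecules. What does it cost to bend each partner into shape? The electronic distortion energy of partner B at B3LYP-D3(BJ)/def2-SVP in the gas phase, 27.1 kcal/mol, is larger than that of partner A, 8.8 kcal/mol. Does the contact between the bent partners repay that cost? The 8.8 kcal/mol of electronic energy to distort partner A, the 27.1 kcal/mol of electronic energy to distort partner B and the electronic interaction energy of -2.9 kcal/mol between them add up to the barrier of 33.0 kcal/mol in electronic energy above the separated molecules at B3LYP-D3(BJ)/def2-SVP in the gas phase.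

Where does the step end? It arrives at `N#CC/C=C/B1OCCO1`, with a reaction energy of -53.4 kcal/mol at ωB97M-V/def2-TZVP//B3LYP-D3(BJ)/def2-SVP in the gas phase, in electronic energy, between the separate, relaxed molecules of the two sides.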